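`COc1ccccc1[C:8]1=[C:2](C)[CH2:4][S:5](=O)(=O)[CH2:3]1`

Two bonds have to break: C4-S5 and C3-S5, the links from the ring sulfur to its two methylene carbons. The remaining changes lie among the carbons. C4-C2 rises to a double bond, C8-C3 rises to a double bond, and C2-C8 drops to a single bond. The five-membered ring of `COc1ccccc1[C:8]1=[C:2](C)[CH2:4][S:5](=O)(=O)[CH2:3]1` carries a methyl group on C2 and a methoxy-substituted benzene ring on C8. S5 keeps both its oxygen atoms and leaves as `O=S=O`, and the carbon chain remains as `C=C(C)C(=C)c1ccccc1OC`.

What has to be known before a barrier for this step means anything? To begin with, the level of the geometry. The saddle point and the minima on both sides were optimised at B3LYP-D3(BJ)/def2-SVP, and each further level is a single point on those geometries. So there are three questions. How high is the barrier at each level? Where do the products lie at each level? How far does each single point stand from the level of the geometry?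

Energies are given in electronic energy at B3LYP-D3(BJ)/def2-SVP in the gas phase, unless something else is named, and a barrier is counted from the reactant at its lowest located minimum. For this extrusion the calculation finds a barrier in electronic energy above the reactant at its lowest located minimum at B3LYP-D3(BJ)/def2-SVP in the gas phase that comes to 20.8 kcal/mol. What does a change of basis set give on the same structures? The answer is a barrier in electronic energy above the reactant at its lowest located minimum at B3LYP-D3(BJ)/6-31G(d)//B3LYP-D3(BJ)/def2-SVP in the gas phase that comes to 24.2 kcal/mol. Now the other names, one after another. The first of them yields a barrier in electronic energy above the reactant at its lowest located minimum at M06-2X/def2-TZVP//B3LYP-D3(BJ)/def2-SVP in the gas phase that comes to 34.0 kcal/mol. The next yields a barrier in electronic energy above the reactant at its lowest located minimum at PBE0-D3(BJ)/def2-TZVP//B3LYP-D3(BJ)/def2-SVP in the gas phase that comes to 34.9 kcal/mol. The remaining one brings a barrier in electronic energy above the reactant at its lowest located minimum at ωB97M-V/def2-TZVP//B3LYP-D3(BJ)/def2-SVP in the gas phase that comes to 35.9 kcal/mol.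

A barrier leaves open where the products lie, and that needs its own count. For the step as a whole the calculation has a reaction energy of 12.3 kcal/mol in electronic energy between the separate, relaxed molecules of the two sides at B3LYP-D3(BJ)/def2-SVP in the gas phase. The same structures yield a reaction energy of 16.7 kcal/mol in electronic energy between the separate, relaxed molecules of the two sides at B3LYP-D3(BJ)/6-31G(d)//B3LYP-D3(BJ)/def2-SVP in the gas phase. Then comes a reaction energy of 20.9 kcal/mol in electronic energy between the separate, relaxed molecules of the two sides at M06-2X/def2-TZVP//B3LYP-D3(BJ)/def2-SVP in the gas phase. Next is a reaction energy of 29.8 kcal/mol in electronic energy between the separate, relaxed molecules of the two sides at PBE0-D3(BJ)/def2-TZVP//B3LYP-D3(BJ)/def2-SVP in the gas phase. The series closes with a reaction energy of 21.3 kcal/mol in electronic energy between the separate, relaxed molecules of the two sides at ωB97M-V/def2-TZVP//B3LYP-D3(BJ)/def2-SVP in the gas phase.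

A sceptic still wants each distance from the geometry's own level stated outright, in the same order as the barriers. For the change of basis set, in electronic energy in the gas phase, the change from B3LYP-D3(BJ)/def2-SVP to B3LYP-D3(BJ)/6-31G(d)//B3LYP-D3(BJ)/def2-SVP raises the barrier, counted from the reactant at its lowest located minimum, by 3.3 kcal/mol. For the second single point, in electronic energy in the gas phase, the change from B3LYP-D3(BJ)/def2-SVP to M06-2X/def2-TZVP//B3LYP-D3(BJ)/def2-SVP raises the barrier, counted from the reactant at its lowest located minimum, by 13.1 kcal/mol. For the third, in electronic energy in the gas phase, the change from B3LYP-D3(BJ)/def2-SVP to PBE0-D3(BJ)/def2-TZVP//B3LYP-D3(BJ)/def2-SVP raises the barrier, counted from the reactant at its lowest located minimum, by 14.1 kcal/mol. And for the fourth, in electronic energy in the gas phase, the change from B3LYP-D3(BJ)/def2-SVP to ωB97M-V/def2-TZVP//B3LYP-D3(BJ)/def2-SVP raises the barrier, counted from the reactant at its lowest located minimum, by 15.0 kcal/mol.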